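Start with what the forecaster could see, and what it could not. It had the drawn structures, the bonds that change, the level, the medium and the question; it had no number from the calculation. You get the same view: `c1(c(ccc(c1)-c1n2c(nc1)c(c([C:7](C)([O:5][C:1](C)=[O:4])[CH3:2])cc2)F)F)-c1c(C#N)cccc1>>[O:5]=[C:1]([OH:4])C.n1c2c(F)c([C:7](=[CH2:2])C)ccn2c(c1)-c1ccc(c(c1)-c1c(cccc1)C#N)F`

This is a loss of acetic acid from an acetate.

What does the drawing tell you? C1 carries a methyl group and two oxygens, with O4 doubly bonded and O5 singly bonded. O5 joins C1 to C7, a carbon with two methyl groups and a fused ring system. One of those methyl groups is C2, and H2 is one of its hydrogens. The fused system has a six-membered and a five-membered ring, and a fluorine sits on the ring carbon next to the one that bears C7. The five-membered ring carries a fluorinated benzene ring, which in turn carries a benzene ring with a cyano group.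

Which bonds change? O4-H2 forms, O5-C7 breaks and C2-H2 breaks. C1-O4 turns into a single bond, C1-O5 becomes double, and C7-C2 becomes double. The products are acetic acid and an alkene that keeps the whole ring system.

How would you reason from there? The forecaster reasoned that cleavage of O5-C7 should be further advanced than the hydrogen transfer. The forecaster pictured a transition state like a tight ion pair. The forecaster thought positive charge on C7 could spread into the ring system because C7 was tertiary and bonded directly to that ring. The forecaster expected this help to bring the barrier below that of a simple tertiary alkyl acetate. For O5-C7 the forecaster expected a great stretch because of high cationic character at C7. For C2-H2 it expected a moderate stretch because a well-stabilised cation should leave the hydrogen transfer less advanced.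

So what does the calculation say? Both geometries and energies rest on a neural network potential, OrbMol v2. The potential approximates ωB97M-V with def2-TZVPD. A small network taught on like steps at the potential's target DFT level adjusted the electronic energies and left the geometries unchanged. The zero is the path's first minimum, with gas-phase free energy (298 K and 1 atm, Grimme's treatment of low modes).

The step comes with a reaction energy of 2.1 kcal/mol, from start to end of the path, where the products lie together as one complex. And how high is the barrier? The calculation puts the step at a 34.6 kcal/mol barrier. The blind forecast of 35.0 kcal/mol for the barrier ended up 0.4 kcal/mol too high. The path was traced from a single starting conformer.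

Now to the transition state itself. The Wiberg bond orders stem from GFN2-xTB. How far have the bonds changed? The three bonds drawn as forming or breaking show an O4-H2 bond order of 0.27 at the transition state, an O5-C7 bond order of 0.20 and a C2-H2 bond order of 0.55. Around C1 you find a C1-O4 bond order of 1.41 and a C1-O5 bond order of 1.51, and beside them stands a C7-C2 bond order of 1.32.

What about the distances? For the bond that forms, you find O4-H2 measuring 1.42 Å at the saddle point and O4-H2 at 0.98 Å at the path's end. For the carbon-oxygen bond that breaks, the calculation yields O5-C7 at 1.47 Å at the path's start and O5-C7 at 2.19 Å in the transition structure. The guess of 2.30 Å for O5-C7 lay 0.11 Å too long.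

Then take the bond from C2 to H2, with C2-H2 measuring 1.08 Å at the path's start and C2-H2 at 1.25 Å in the transition structure. The guess of 1.27 Å for C2-H2 proved 0.02 Å too long. The correction enters the electronic energy only, and the thermal terms are the potential's own.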